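Two bonds have to be made in `[CH2:3]=[N+:1]=[N-:4].CC(=O)OC[C:5]1=[CH:2]CCC1>>CC(=O)OC[C@@:5]12CCC[C@@H:2]1[N:4]=[N:1][CH2:3]2`: C3-C5 and N4-C2. And what has to be broken? In the drawing, no bond is lost outright: C3-N1 drops to a single bond and C5-C2 drops to a single bond.

Look at the atoms. C3 is the methylene end of the diazo unit, joined to N1, and N1 is joined to N4. C5 and C2 are the two carbons of the double bond in a ring of five carbons. C5 carries the side chain, a methylene tied to the oxygen of an acetate ester, and C2 carries one hydrogen. On the right of the arrow, C3 is attached to C5 and N4 to C2, while N4 and N1 are joined by a double bond. Two rings of five atoms now share the C5-C2 bond.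

The step drawn here, read from left to right, is a 1,3-dipolar cycloaddition of a diazo compound to an alkene.

At the saddle point the reacting atoms C3, N1, N4, C2 and C5 form a ring of five atoms. That saddle point and the minima on both sides were optimised at B3LYP-D3(BJ)/def2-SVP in the gas phase, and every other level here is a single point on those structures. What does each of those levels do to the barrier? And what does it do to the reaction energy? The level is B3LYP-D3(BJ)/def2-SVP in the gas phase, the energies are given in electronic energy and a barrier is counted from the separated molecules, unless something else is named.

Take the shifts one at a time. Begin with M06-2X/6-31G(d), a new name on both sides of the slash. In electronic energy in the gas phase, the change from B3LYP-D3(BJ)/def2-SVP to M06-2X/6-31G(d)//B3LYP-D3(BJ)/def2-SVP raises the barrier, counted from the separated molecules, by 1.8 kcal/mol. Now keep the name before the slash and change the one behind it, and you arrive at M06-2X/def2-TZVP. In electronic energy in the gas phase, the change from B3LYP-D3(BJ)/def2-SVP to M06-2X/def2-TZVP//B3LYP-D3(BJ)/def2-SVP raises the barrier, counted from the separated molecules, by 6.4 kcal/mol. Next, keep the name behind the slash and change the one before it, which brings you to ωB97M-V/def2-TZVP. In electronic energy in the gas phase, the change from B3LYP-D3(BJ)/def2-SVP to ωB97M-V/def2-TZVP//B3LYP-D3(BJ)/def2-SVP raises the barrier, counted from the separated molecules, by 4.9 kcal/mol. One further name goes before that same slash. In electronic energy in the gas phase, the change from B3LYP-D3(BJ)/def2-SVP to ωB97X-D/def2-TZVP//B3LYP-D3(BJ)/def2-SVP raises the barrier, counted from the separated molecules, by 7.2 kcal/mol.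

How high is the barrier itself at each level? Start from the level of the geometry and keep the same order. The calculation places the saddle point at a barrier of 11.8 kcal/mol in electronic energy above the separated molecules at B3LYP-D3(BJ)/def2-SVP in the gas phase. The first single point gives a barrier of 13.6 kcal/mol in electronic energy above the separated molecules at M06-2X/6-31G(d)//B3LYP-D3(BJ)/def2-SVP in the gas phase. Then you read a barrier of 18.2 kcal/mol in electronic energy above the separated molecules at M06-2X/def2-TZVP//B3LYP-D3(BJ)/def2-SVP in the gas phase. Next stands a barrier of 16.7 kcal/mol in electronic energy above the separated molecules at ωB97M-V/def2-TZVP//B3LYP-D3(BJ)/def2-SVP in the gas phase. The list closes with a barrier of 19.0 kcal/mol in electronic energy above the separated molecules at ωB97X-D/def2-TZVP//B3LYP-D3(BJ)/def2-SVP in the gas phase.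

Now the other end of the path: where does the product `CC(=O)OC[C@@]12CCC[C@@H]1N=NC2` lie relative to the reactants? For this step the calculation has a reaction energy that comes to -36.4 kcal/mol in electronic energy between the separate, relaxed molecules of the two sides at B3LYP-D3(BJ)/def2-SVP in the gas phase. The first single point gives a reaction energy that comes to -45.3 kcal/mol in electronic energy between the separate, relaxed molecules of the two sides at M06-2X/6-31G(d)//B3LYP-D3(BJ)/def2-SVP in the gas phase. Then you read a reaction energy that comes to -37.4 kcal/mol in electronic energy between the separate, relaxed molecules of the two sides at M06-2X/def2-TZVP//B3LYP-D3(BJ)/def2-SVP in the gas phase. Next stands a reaction energy that comes to -41.4 kcal/mol in electronic energy between the separate, relaxed molecules of the two sides at ωB97M-V/def2-TZVP//B3LYP-D3(BJ)/def2-SVP in the gas phase. The list closes with a reaction energy that comes to -38.7 kcal/mol in electronic energy between the separate, relaxed molecules of the two sides at ωB97X-D/def2-TZVP//B3LYP-D3(BJ)/def2-SVP in the gas phase.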